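The question is what happens to the bonds in the step `N([C@H](/[CH:10]=[N:3]\c1ccc(F)cc1)[C@H](C)CC)C(=O)OC(C)(C)C.C1[N:1]([C@@H](CC1)[C:4]([OH:6])=O)[C:11]1=[CH:7]CCCC1>>CC(C)(C)OC(N[C@H]([C@@H:10]([C@@H:7]1CCCC/[C:11]1=[N+:1]1/CCC[C@H]1[C:4]([O-:6])=O)[NH:3]c1ccc(F)cc1)[C@H](C)CC)=O`, and how high its barrier is.

On the left, C10 is the imine carbon of the substrate: it carries one hydrogen, is doubly bonded to N3, and is joined to a carbon that bears the carbamate nitrogen and a sec-butyl group. N3 carries the para-fluorophenyl ring. In the cyclohexanone proline enamine, C7 is the ring carbon with one hydrogen, doubly bonded to C11, and C11 is bonded to N1, the ring nitrogen of the proline unit. The carbon next to N1 carries the carboxylic acid group, in which C4 bears O6 and O6 bears H6. The change drawn is an addition of a proline enamine to an imine.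

Comparing the two sides, C10-C7 forms, N3-H6 forms and H6-O6 breaks. C11-C7 becomes a single bond, N1-C11 turns into a double bond and C10-N3 drops to a single bond. The product is drawn with a positive charge on N1 and a negative charge on O6, and the former H6 sits on N3.

How close are C10 and C7 at the saddle, and where between O6 and N3 does H6 stand? The transition state has lengths of 2.26 Å for C10-C7 and 1.08 Å for N3-H6 and 1.48 Å for H6-O6 at the saddle point. For scale, the computation finds an H6-O6 distance of 0.99 Å at the reactant end of the path, C10-C7 at 1.58 Å in the path's last minimum and N3-H6 at 1.02 Å at the path's end.

What is the bonding like in that one picture? For this, GFN2-xTB yielded the bond orders, of Wiberg's kind. The three bonds that form or break carry a C10-C7 bond order of 0.34 at the saddle, an N3-H6 bond order of 0.71 and an H6-O6 bond order of 0.18. The two bonds of the enamine unit, which share C11, show a C11-C7 bond order of 1.38 and an N1-C11 bond order of 1.36. The imine bond and the carbon-oxygen bond of the acid group show a C10-N3 bond order of 1.42 and an O6-C4 bond order of 1.40.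

What does the step cost in energy, and where does it finish? The measure is gas-phase electronic energy, from the complex of both partners, save where noted. Both geometries and energies were computed with the neural network potential OrbMol v2. The calculation yields a barrier of 20.9 kcal/mol. For the step as a whole it gives a 1.2 kcal/mol reaction energy from start to end of the path. The barrier rests on one initial conformer. The potential imitates ωB97M-V in def2-TZVPD. The energy of the saddle point was lowered by three tenths of a kcal/mol, to match DFT on similar steps.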